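Which groups sit at the reacting atoms? The reactant `C[CH2:2][N:1](N)[C:7](O)=[O:5]` has three substituents on N1: an ethyl group joined through its methylene carbon C2, an amino group, and the carbon C7. C7 bears a hydroxyl group and the doubly bonded O5, and C2 bears the methyl group of the ethyl chain. The product is drawn as `C[CH2:2][O:5]/[C:7](O)=[N:1]/N`.

This step is classed by the bonds that change in it: a carbon-oxygen bond forms, a carbon-nitrogen bond breaks, a carbon-nitrogen single bond becomes a double bond and a carbon-oxygen double bond becomes a single bond; the other members are steps that start from one molecule, taken from two public data sets and computed anew, that share this pattern. In the steps of one class the same bonds change and the same ones share an atom; the members have at most 10 non-hydrogen atoms.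

Which bonds change, and between which atoms? C2-N1 breaks and C2-O5 forms: the ethyl group is bonded to N1 in the reactant and to O5 in the product. In the same step, C7-N1 rises to a double bond and C7-O5 drops to a single bond.

What is new in the product? O5 now links the ethyl group to C7 through two single bonds. N1 bears the amino group and a double bond to C7, and C7 bears two oxygen atoms alongside that double bond.

What shape do the reacting atoms take at the saddle point? There C2, N1, C7 and O5 form a ring of four atoms.

One level throughout, B3LYP-D3(BJ)/def2-SVP, gas phase, geometries and harmonic frequencies included; in this class one molecule passes through the saddle point; each barrier is taken from the minimum at the reactant end of the path. The energy that vibrations keep at absolute zero, the zero-point energy, differs between starting point and saddle point: that difference is added to the electronic barrier.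

In electronic energy the barrier is 74.4 kcal/mol, with zero-point energy 71.7 kcal/mol: this step's correction comes to -2.7 kcal/mol.

Among 111 steps of this class the correction runs from -2.8 kcal/mol to -1.6 kcal/mol in four cases of five, with -2.5 kcal/mol as its median; the step told here lies inside that range.

An estimate for a further step of the class: its electronic barrier with 2.5 kcal/mol taken off, give or take 0.9 kcal/mol; at least four counted steps in five bear that out. Tried on this step: 74.4 kcal/mol with 2.5 kcal/mol taken off comes to 71.9 kcal/mol; the calculation gives 71.7 kcal/mol: 0.2 kcal/mol off, inside the margin.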